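`C[C:8](C)=[N+:5]=[N-:7].CS/[CH:3]=[CH:4]/C>>CS[C@@H:3]1[N:7]=[N:5][C:8](C)(C)[C@H:4]1C`

`C[C:8](C)=[N+:5]=[N-:7].C/[CH:4]=[CH:3]/C>>C[C:8]1(C)[N:5]=[N:7][C@H:3](C)[C@H:4]1C`

One class holds both reactions shown: taken from left to right as drawn, either one is a 1,3-dipolar cycloaddition of a diazo compound to an alkene.

The two reactions differ at one position: C3 carries a methylthio group in the methylthio member and a methyl group in the methyl member. On the left-hand side of each stands the same diazo compound, in which C8 bears two methyl groups and is doubly bonded to N5, and N5 is doubly bonded to N7; N5 has the positive formal charge and N7 the negative one. Beside it stands an open-chain alkene with the double bond C3-C4, and C4 bears a methyl group. The right-hand side of each is one neutral molecule built on a ring of five atoms: C3, C4, C8, N5 and N7. Two new bonds close this ring: C8-C4 forms and N7-C3 forms. In the same reaction C4-C3 drops to a single bond, C8-N5 drops to a single bond, and the formal charges on N5 and N7 are gone. The changed group stands on C3, an atom whose bonds change: on a doubly bonded carbon of the alkene on the left-hand side, and on a ring carbon bonded to N7 and C4 on the right-hand side.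

The reaction energies compared are electronic ones, from the single level B3LYP-D3(BJ)/def2-SVP; either member's reaction energy is a difference between the separate, relaxed molecules of the two sides: right-hand side less left-hand side; reaction energies are ranked with their signs, the more negative being the lower, and not ranked at 1.0 kcal/mol or less apart; the structures of reactants and products were optimised once, in the gas phase, and both media use them.

In the gas phase the methylthio member shows a reaction energy of -34.8 kcal/mol, the methyl member one of -35.2 kcal/mol: a difference of 0.4 kcal/mol, too close to call.

The methylthio member has a reaction energy of -36.0 kcal/mol in a conductor-like polarizable continuum model of acetonitrile, the methyl member one of -37.2 kcal/mol: a difference of 1.2 kcal/mol, and the methyl member lies lower.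

Subtracting the methylthio member's reaction energy from the methyl member's gives the energy of a formal exchange: the methyl member's reaction forwards, the methylthio member's backwards.

On going from the gas phase to the conductor-like model of acetonitrile the reaction energy of the methylthio member shifts by -1.2 kcal/mol, the one of the methyl member by -2.0 kcal/mol: the difference goes from -0.4 kcal/mol to -1.2 kcal/mol, a change of 0.8 kcal/mol.

The count for this class covers 132 pairs built from 150 reactions: a reaction energy shifts by 1.6 kcal/mol in the median, a difference by 0.6 kcal/mol (sizes only); eight in ten differences change by 1.3 kcal/mol at most; 92 pairs can be ranked in the gas phase, and in the conductor-like model of acetonitrile the ranking is unchanged in 84, reversed in none and lost, as too close, in 8; this pair was itself counted.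

If a further pair from the class is to be judged, estimate the difference in the conductor-like model of acetonitrile by the one in the gas phase; eight times out of ten the two lie within 1.3 kcal/mol; in 84 of the 92 ranked pairs the lower member stays the same; single reaction energies are shifted at least twice as much, 1.6 kcal/mol against 0.6 kcal/mol in the median; the accuracy of the continuum model is not what these counts test.

Held against that rule, this pair's difference changes by 0.8 kcal/mol, within the rule's 1.3 kcal/mol; no ranking can be given in the gas phase; in the conductor-like model of acetonitrile the methyl member is the lower.

How often such an estimate holds was counted on some computed cases of the class; for further cases it may hold less often.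

With the geometries unchanged, a better level, ωB97M-V/def2-TZVP, gives gas-phase reaction energies of -42.3 kcal/mol for the methylthio member and -42.9 kcal/mol for the methyl member.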